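`CC[C:1]#[N+:6][O-:3].C[C:9]#[CH:8]`

An ethyl group sits on C1 of the nitrile oxide `CC[C:1]#[N+:6][O-:3]`, where C1 is triply bonded to N6 and N6 carries O3. A methyl group sits on C9 of propyne `C[C:9]#[CH:8]`, and C8, the other alkyne carbon, bears one hydrogen. The product drawn from these two molecules is the isoxazole `CC[c:1]1[n:6][o:3][c:9](C)[cH:8]1`.

The step drawn here, read from left to right, is a 1,3-dipolar cycloaddition of a nitrile oxide to an alkyne.

Which bonds are new? C1-C8 forms, joining the carbon with the ethyl group to the carbon with the hydrogen. O3-C9 forms, joining the oxygen to the carbon with the methyl group. The ring of the isoxazole holds five atoms: C1, N6, O3, C9 and C8.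

Which bonds are gone? No bond breaks outright. C1-N6 and C8-C9 are triple bonds in the two reactants and ring bonds in the product. The formal charges on N6 and O3 are gone as well.

Both levels are run on one set of geometries, from B3LYP-D3(BJ)/def2-SVP; reaction energies are differences between the separate, relaxed molecules of the two sides; the comparison is of electronic energies in the gas phase.

The reaction energy of this step is -81.6 kcal/mol at B3LYP-D3(BJ)/def2-SVP, -84.7 kcal/mol at ωB97M-V/def2-TZVP: the reaction energy shifts by -3.1 kcal/mol.

For this class (231 counted steps), shifts run from -4.5 kcal/mol to -2.6 kcal/mol in eight cases of ten, with a median of -3.5 kcal/mol; this step, one of those counted, lies inside that span.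

For a further step of this class, the reaction energy at ωB97M-V/def2-TZVP is estimated as the one at B3LYP-D3(BJ)/def2-SVP less 3.5 kcal/mol; 1.0 kcal/mol is the margin, as far as that span reaches from the median; that margin is on the change of level alone.

This step by the rule: -81.6 kcal/mol less 3.5 kcal/mol comes to -85.1 kcal/mol; the value computed at ωB97M-V/def2-TZVP is -84.7 kcal/mol; the difference, 0.4 kcal/mol, is inside the margin.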